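A: How high is the barrier for this step?

B: Take the drawing first. `FC(F)(F)c1cc(Cl)c(-n2cc3c(n2)CC[C:5]3=[O:2])c(Cl)c1.[MnH:1]<-1<-2(<-[C-]#[O+])(<-[C-]#[O+])<-[NH:3](CC[P:7]1(C)C)CC[P]2(C)C>>[Mn+:1]<-1<-2(<-[C-]#[O+])(<-[P](C)(C)CC[NH:3]2CC[P:7]1(C)C)<-[C-]#[O+].FC(F)(F)c1cc(Cl)c(-n2cc3c(n2)CC[C@H:5]3[O-:2])c(Cl)c1`

A: What sits on the metal?

B: At the start Mn1 bears two carbon monoxide ligands and an amine pincer with two dimethylphosphino arms. Mn1 also holds H1, and ethylene links tie N3 to each phosphorus. In the drawing an arrow marks a bond for which the ligand gives both electrons.

A: And the other molecule?

B: It is a ring ketone, with O2 on C5. The ketone ring is fused to a ring holding two adjacent nitrogens, and that ring carries an aryl group with chlorines and a trifluoromethyl group. The two drawn molecules lie together as one complex at the start. Both energies and geometries come from the neural network potential OrbMol v2.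

A: What happens to the pair?

B: The change drawn is a hydride transfer from manganese to a carbonyl carbon, which gives an ion pair. As drawn, C5-H1 forms while Mn1-H1 breaks. The drawing ends with O2 as an alkoxide oxygen and a positive charge on Mn1. This is one step of the cycle, from a complex treated as formed. All three points were computed as singlets.

A: And H3?

B: H3 stays on N3, and at the end it holds O2 in an ion pair, and its own move was not followed. It is not drawn, but at the end H1 is still held by Mn1 as well.

A: Was there a forecast?

B: The forecaster was given the structures, the type of step, the method and a remark on the start, and no number. The forecaster took the donor for a neutral, electron-rich metal hydride, with the phosphino arms and the amine pushing density onto H1 while the carbonyl ligands withdrew only moderately. It reasoned that the small methyl groups left the hydride open, at little steric cost. It expected H3 to hydrogen-bond to O2, polarising the ketone and steadying the growing negative charge. It judged C5 fairly electrophilic, with the electron-poor aryl group pulling density away, though conjugation and a slightly hindered ring carbon took back part of that gain. It reasoned that separating charge in the gas phase made the step uphill, and that the empty site on the cationic metal added to the cost. It judged that the tight hold between alkoxide and cation, with help from the aryl group, kept the climb moderate. It expected a somewhat late saddle point, with Mn1-H1 well stretched and C5-H1 still longer than a finished bond.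

A: What did the calculation give for the energies?

B: OrbMol v2 aims to copy ωB97M-V/def2-TZVPD; a small network taught at this level on like steps corrected its electronic energies. The electronic energies contain no zero-point energy, and a hydrogen moves in this step. Gas-phase electronic energy is meant, measured from the first minimum. The step takes a climb of 8.5 kcal/mol to the saddle point. The barrier counts from a single conformer and arrangement of the partners, and a lower one may exist. Counted from the start, the final form is 7.0 kcal/mol higher. On the barrier the forecaster named 13.0 kcal/mol, which is 4.5 kcal/mol too high. The guess of 7.0 kcal/mol for the end minus the start met the computed value. In one direction, forward or back, the barrier is near the error of the method.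

A: What does the geometry look like at the transition state?

B: C5-H1 is 1.57 Å at the top of the barrier, and Mn1-H1 is 1.70 Å at the top of the barrier. The guess of 1.50 Å for C5-H1 in the transition state lay 0.07 Å too short, and the guess of 1.85 Å for Mn1-H1 at the saddle point was 0.15 Å too long. At the top of the barrier the angle Mn1-H1-C5 comes to 144°. O2···H3 is 1.95 Å at the top of the barrier, and N3-H3 is 1.03 Å at the top of the barrier. O2-C5 is 1.25 Å at the top of the barrier. Mn1-N3 is 2.14 Å at the top of the barrier, and at the top of the barrier Mn1-P7 measures 2.28 Å. No bond lengths are given for the start and the end, as too few were checked.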